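`[N-:4]=[N+:1]=[O:6].CC(C)OC(=O)[CH:7]=[CH2:8]>>CC(C)OC(=O)[C@H:7]1[O:6][N:1]=[N:4][CH2:8]1`

`[N-:4]=[N+:1]=[O:6].N#CCOC(=O)[CH:7]=[CH2:8]>>N#CCOC(=O)[C@@H:7]1[O:6][N:1]=[N:4][CH2:8]1`

Taken from left to right as drawn, each of the two reactions is a 1,3-dipolar cycloaddition of nitrous oxide to an alkene.

One group changes between the two reactions: the isopropyl member has an isopropyl group on the single-bonded oxygen of its ester, and the cyanomethyl member has a cyanomethyl group on that oxygen. The left-hand side of each reaction holds two molecules. One is nitrous oxide, the open chain N4, N1, O6, with a formal negative charge on N4 and a formal positive charge on N1. The other is the alkene with its double bond between C7 and C8, in which C7 bears the ester group and C8 is a terminal methylene carbon. The right-hand side holds one neutral molecule with a ring of five atoms, running O6, N1, N4, C8, C7 and back to O6. It has two bonds that the left-hand side lacks: O6-C7 is a new bond, and N4-C8 is a new bond. O6-N1 drops to a single bond, and C7-C8 drops to a single bond. The changed group stands on none of the atoms whose bonds change and next to none of them: on each side, the ester carbonyl carbon is bonded to C7, the single-bonded oxygen to that carbon, and the changed group to that oxygen, three bonds from C7.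

Neither the kind of energy nor the medium changes: each number is an electronic reaction energy in the gas phase; the same structures, those optimised at B3LYP-D3(BJ)/def2-SVP, are used at both levels; lower means further towards the negative; at 1.0 kcal/mol or less apart, two reaction energies are too close to call; a reaction energy is, for both members, the difference between the separate, relaxed molecules of the two sides, left-hand side subtracted from right-hand side.

At B3LYP-D3(BJ)/def2-SVP the reaction energy of the isopropyl member is -4.3 kcal/mol and that of the cyanomethyl member -2.8 kcal/mol; the isopropyl member's reaction energy is the lower of the two, by 1.5 kcal/mol.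

The isopropyl member has a reaction energy of -8.9 kcal/mol at ωB97M-V/def2-TZVP, the cyanomethyl member one of -7.5 kcal/mol; the isopropyl member's reaction energy is the lower of the two, by 1.4 kcal/mol.

Run the cyanomethyl member's reaction forwards and the isopropyl member's backwards, on paper: the energy of that exchange is the cyanomethyl member's reaction energy less the isopropyl member's.

Between B3LYP-D3(BJ)/def2-SVP and ωB97M-V/def2-TZVP the shifts in reaction energy are -4.6 kcal/mol for the isopropyl member, -4.7 kcal/mol for the cyanomethyl member; that takes the difference from +1.5 kcal/mol to +1.4 kcal/mol: a change of 0.1 kcal/mol.

For this class the count runs over 245 pairs, which draw on 216 reactions: signs aside, the median is 4.7 kcal/mol for a reaction energy's shift and 0.6 kcal/mol for a difference's change, and 1.0 kcal/mol bounds the change in eight pairs out of ten; a lower member is named at B3LYP-D3(BJ)/def2-SVP in 179 pairs; at ωB97M-V/def2-TZVP that member stays lower in 163, gives way in none, and the call is too close in 16; this pair is one of the pairs counted for the class.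

On a further pair from this class, carry the difference at B3LYP-D3(BJ)/def2-SVP over unchanged; eight times out of ten the difference at ωB97M-V/def2-TZVP lies within 1.0 kcal/mol of that; of the 179 ranked pairs the ranking survives in 163; a difference changes by 0.6 kcal/mol in the median, a reaction energy on its own shifts by 4.7 kcal/mol: at least twice as much; agreement between the two settings is counted; the accuracy of either level is a separate matter.

The rule, applied to this pair, misses by 0.1 kcal/mol, within the 1.0 kcal/mol allowed; the ranking is the same both times: the isopropyl member lies lower at B3LYP-D3(BJ)/def2-SVP and at ωB97M-V/def2-TZVP.

How often such an estimate holds was counted on some computed cases of the class; for further cases it may hold less often.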